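Take the ring of atoms in which the bonds change, and keep the reaction as drawn in front of you: `C=CC[N+:4](=[CH2:1])[O-:8].c1ccc([C:9]#[CH:3])nc1>>C=CC[N:4]1[CH2:1][C:9](c2ccccn2)=[CH:3][O:8]1`. At the saddle point the reacting atoms form a ring of five: C1, N4, O8, C3 and C9. Where do these atoms come from? Count what each partner brings: the nitrone brings C1, N4 and O8, and the alkyne brings C3 and C9.

What do you see on the left? In the nitrone, N4 carries a formal positive charge. It is double-bonded to the methylene carbon C1 and single-bonded to O8, which carries a formal negative charge. N4 also bears an allyl group. In the alkyne, a triple bond joins C9 and C3. C3 is the terminal carbon with its one hydrogen. C9 bears the pyridine ring, attached through the ring carbon next to the ring nitrogen.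

Now read the right-hand side. What must happen? C1 is bonded to C9 and O8 is bonded to C3, so two bonds form, C1-C9 and O8-C3. C1-N4 drops to a single bond, and C9-C3 drops to a double bond. N4-O8 is drawn single on both sides, and N4 and O8 carry no formal charge in the product.

Which end goes where? Walk around the new ring from N4: you pass C1 with its two hydrogens, then C9 with the pyridine ring, then C3 with its hydrogen, then O8, and you are back at N4. The allyl group and the pyridine ring come through as drawn, untouched.

How high is the barrier to this step?

Energies are electronic, at B3LYP-D3(BJ)/def2-SVP; the barrier is counted from the complex of the two partners; each number in a solvent rests on single points at the gas-phase geometries and is set against the gas phase; 0.5 kcal/mol or less counts as about the same. For this step the calculation gives a barrier of 15.0 kcal/mol in the gas phase. In acetonitrile the conductor-like model raises the barrier by 1.7 kcal/mol and SMD raises it by 1.2 kcal/mol. In toluene the conductor-like model raises the barrier by 0.9 kcal/mol and SMD raises it by 0.6 kcal/mol. In the conductor-like model the barrier comes out 0.8 kcal/mol higher in acetonitrile than in toluene. By charge is meant the IAO charge. The labelled atoms are the methylene carbon C1, the nitrogen N4 and the oxygen O8 of the nitrone and the alkyne carbons C9 and C3; at them C1-C9 and O8-C3 form, C1-N4 drops to a single bond and C9-C3 drops to a double bond. Signs aside, the labelled atoms bear 0.28 e less charge at the transition state than at the reactant end of the path. Take 100 steps computed alike whose labelled atoms bear over 0.10 e less charge, signs aside, at the transition state: acetonitrile in the conductor-like model lowers the barrier in 30 of them, leaves it about the same in 35 and raises it in 35; this step is among the 35 with the higher barrier; in SMD acetonitrile raises this step's barrier.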